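Let us start with what stands on the board. One partner is `CC(=O)[N-:6][N+:2](C)=[CH2:8]`. Its chain of reacting atoms runs C8, N2, N6. C8 is a bare methylene end, drawn with a double bond to N2. N2 carries the formal positive charge and a methyl group. N6 carries the formal negative charge, and its other neighbour is the carbonyl carbon of an acetyl group. The second partner is propene, `C[CH:9]=[CH2:4]`. C4 is its unsubstituted methylene end, and C9 is the carbon that bears the methyl group.

The product is `CC(=O)[N:6]1[N:2](C)[CH2:8][CH2:4][C@H:9]1C`, a five-membered ring that holds both nitrogens side by side. We read the bookkeeping straight from the two drawings. C8-C4 forms, joining the two methylene ends. N6-C9 forms, joining the acylated nitrogen to the methyl-bearing carbon, which becomes a stereocentre. C8-N2 drops to a single bond, and C4-C9 drops to a single bond as well. The calculation has located the exo transition state, and that is the path we walk along.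

What do we want to know? Where on this path does the transition state lie? How high is it? And does the path show one stage or several?

Two conventions go up in the corner. For what we read off the bonds, by bond order is meant the Wiberg bond order in the IAO basis. For the energies, barriers are counted from the complex of the two partners; unless something else is named they are given in electronic energy, in the gas phase, at B3LYP-D3(BJ)/def2-SVP.

Now we walk from the reactant end. On the location of the top of the profile, the transition state lies at 42% of the stretch of the path in which the bonds change. At that place we look at the two gaps that must close, methylene end to methylene end and nitrogen to substituted carbon: 42% into the stretch of the path in which the bonds change, the electronic energy at B3LYP-D3(BJ)/def2-SVP in the gas phase stands at 7.6 kcal/mol above the complex of the two partners; C8-C4 is 2.20 Å long (bond order 0.36), N6-C9 is 2.36 Å long (0.24). On the position of this saddle point, judged by how far the bond changes have come, the transition state is early.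

The height of the climb comes out as a barrier of 7.6 kcal/mol in electronic energy above the complex of the two partners at B3LYP-D3(BJ)/def2-SVP in the gas phase. On the same geometries, the second functional yields a barrier of 11.3 kcal/mol in electronic energy above the complex of the two partners at ωB97M-V/def2-TZVP//B3LYP-D3(BJ)/def2-SVP in the gas phase.

Next, the shape of the path. In the calculation, along the path the bonds change in one stage. Each new bond also has its own marker on the path: C8-C4 is half changed at 49% of the stretch of the path in which the bonds change, and N6-C9 is half changed at 62% of that stretch.

What remains is the product end. There we look once again at the same two contacts, now as edges of the ring, and at the energy relative to our zero: 97% into the stretch of the path in which the bonds change, the electronic energy at B3LYP-D3(BJ)/def2-SVP in the gas phase stands at 28.1 kcal/mol below the complex of the two partners; C8-C4 is 1.55 Å long (bond order 0.97), N6-C9 is 1.69 Å long (0.85).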